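`CC(C)(C)[C:1]([CH:2]=[CH2:9])=[CH2:3].O=[N+]([O-])[CH:7]=[CH2:4]`

The two reactions share one partner, `[CH2:4]=[CH:7][N+](=O)[O-]`, whose nitro group sits on C7, next to the methylene end C4. The other partner is a diene that carries one alkyl group on C1, an inner carbon of the chain C3, C1, C2, C9. In the tert-butyl member the diene is `[CH2:9]=[CH:2][C:1](=[CH2:3])C(C)(C)C`; in the methyl member it is `C=CC(=C)C`.

Where does the varied group stand relative to the new bonds? C9-C7 forms and C3-C4 forms, and a ring of six atoms is closed, as `CC(C)(C)[C:1]([CH:2]=[CH2:9])=[CH2:3].O=[N+]([O-])[CH:7]=[CH2:4]>>CC(C)(C)[C:1]1=[CH:2][CH2:9][C@H:7]([N+](=O)[O-])[CH2:4][CH2:3]1` displays. C1 itself takes no new bond. It is the neighbour of C3, one of the two diene ends, and C9 lies two atoms away from it.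

What would one expect from the structures alone? The forecaster reasoned that both alkyl groups would act on the diene as weak donors, and it thought that the gap between them on this count would be marginal. It reasoned that the diene must fold out of its extended resting shape before it can react. The forecaster thought that a methyl group would sit at ease in the extended shape, so that the fold should be charged in full. A tert-butyl group, it argued, would press against an inside hydrogen at the remote end of the extended diene, and the folded shape should then be relatively closer in energy. The forecaster judged that a contact between the tert-butyl group and the nitro group might push the other way, but that the gain from the resting shape would outweigh it. It therefore expected the tert-butyl member to have the lower barrier, by a small margin.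

For every energy below, the level is ωB97M-V/def2-TZVP//B3LYP-D3(BJ)/def2-SVP in the gas phase and the energies are given in electronic energy, unless something else is named; a barrier is counted from the separated molecules. On the order of the two barriers, the blind forecast that the tert-butyl member would have the lower barrier holds: the barrier in electronic energy above the separated molecules at ωB97M-V/def2-TZVP//B3LYP-D3(BJ)/def2-SVP in the gas phase for the methyl member, 14.5 kcal/mol, is higher than that for the tert-butyl member, 12.3 kcal/mol.

How wide is the gap? The blind forecast of 1.2 kcal/mol for the gap by which the tert-butyl member would lie below the other, both barriers taken in electronic energy above the separated molecules at ωB97M-V/def2-TZVP//B3LYP-D3(BJ)/def2-SVP in the gas phase, came out 1.0 kcal/mol too small, which counts as a hit. In the calculation, the barrier in electronic energy above the separated molecules at ωB97M-V/def2-TZVP//B3LYP-D3(BJ)/def2-SVP in the gas phase of the tert-butyl member lies 2.2 kcal/mol below that of the methyl member.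

Now the two transition states, each endo, each with its reacting atoms in a ring of six. For the terms that describe them, by bond order is meant the Wiberg bond order in the IAO basis, by charge the IAO charge, at B3LYP-D3(BJ)/def2-SVP. C3 stands beside the varied group, and the bond to ask about is C3-C4. C3-C4 is further along than C9-C7 at the transition state of the tert-butyl member. For the other diene, C3-C4 is further along than C9-C7 at the transition state of the methyl member. On its place along the path, the transition state is early in both members. Set side by side, the two members are about the same in the mean share of their change in bond order that the two forming bonds have made, the charge on C9, the charge on C3, the charge on C7, the charge on C4 and the synchronicity, all at the transition state.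

Where does each step end? The optimised products differ: the reaction energy in electronic energy between the separate, relaxed molecules of the two sides at ωB97M-V/def2-TZVP//B3LYP-D3(BJ)/def2-SVP in the gas phase for the methyl member, -51.3 kcal/mol, is higher than that for the tert-butyl member, -53.5 kcal/mol.

One question remains, the barriers at the level of the geometries themselves: the barrier in electronic energy above the separated molecules at B3LYP-D3(BJ)/def2-SVP in the gas phase for the methyl member, 6.9 kcal/mol, is higher than that for the tert-butyl member, 3.8 kcal/mol.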